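`C[C:9]1=[C:7](c2c(F)c(F)c(F)c(F)c2F)[O:1][C:4](=[O:8])[C:10]1=[O:5]`

Note to self, reading the drawing first: C9 carries a methyl group, C7 carries a pentafluorophenyl ring, and C4 and C10 each hold a carbonyl oxygen, O8 and O5. The step as drawn: `C[C:9]1=[C:7](c2c(F)c(F)c(F)c(F)c2F)[O:1][C:4](=[O:8])[C:10]1=[O:5]>>C[C:9]([C:7](c1c(F)c(F)c(F)c(F)c1F)=[O:1])=[C:10]=[O:5].[C-:4]#[O+:8]`. The step drawn here, read from left to right, is a loss of carbon monoxide from a furan-2,3-dione to an alpha-oxoketene.

The left side is one molecule, `C[C:9]1=[C:7](c2c(F)c(F)c(F)c(F)c2F)[O:1][C:4](=[O:8])[C:10]1=[O:5]`, a five-membered ring of one oxygen and four carbons. The right side is two molecules: the open-chain ketene `C[C:9](=[C:10]=[O:5])[C:7](=[O:1])c1c(F)c(F)c(F)c(F)c1F` and carbon monoxide, `[C-:4]#[O+:8]`. C4 is the carbonyl carbon of a cyclic ester, with O1 as the ester oxygen inside the ring, and C10 is a ketone carbonyl carbon standing next to it. C4 is bonded to both O1 and C10 in the ring, and both of those bonds go: O1-C4 breaks and C4-C10 breaks. No bond forms between atoms that were apart on the left. C4 and O8 make up the whole of the small product, where C4-O8 rises to a triple bond, drawn with a formal minus on C4 and a formal plus on O8. O1 stays attached to C7 alone, and O1-C7 rises to a double bond, a new ketone carbonyl on the fluorinated ring. C9-C7 drops to a single bond. C10-C9 rises to a double bond, which puts C10 in the middle of the ketene unit, with O5 at its end. The ring on C7 has fluorine on all five of its free positions, including the two flanking the carbon bonded to C7.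

Both reaction energies are taken between the separate, relaxed molecules of the two sides, the reactant side's energy being taken off the product side's; in this class one molecule becomes two; everything here is at B3LYP-D3(BJ)/def2-SVP in the gas phase, the geometries and harmonic frequencies too; each species counts as an ideal gas at 1 atm, 298.15 K. In electronic energy the reaction energy is 22.6 kcal/mol, in free energy 6.5 kcal/mol: this step's correction comes to -16.1 kcal/mol. One molecule ends as two, so vibration has turned into free motion: the entropy term alone comes to -13.6 kcal/mol; zero-point energy and thermal enthalpy make up the other -2.5 kcal/mol of the correction. Leaving the class aside and counting all 8,144 computed steps in which one molecule becomes two, none larger than 24 non-hydrogen atoms, the corrections centre on a median of -15.1 kcal/mol, with four in five between -17.1 kcal/mol and -13.3 kcal/mol; for a step whose class is not counted, that gives: electronic reaction energy less 15.1 kcal/mol, margin 2.0 kcal/mol. That margin comes from the steps counted, most of which lose a small molecule, and does not hold for every class: many steps that split a molecule take off about 18 kcal/mol. Narrowed to this class (350 counted steps) the median correction is -15.7 kcal/mol and four in five fall between -16.2 kcal/mol and -14.9 kcal/mol; the step told here stands inside that range. For a further step of the class: take 15.7 kcal/mol off its electronic reaction energy to obtain the one in free energy; margin 0.8 kcal/mol, as far as that range reaches from the median; the two margins come from how far the corrections scatter; the error of the level itself is in neither. This step by the coarser rule: 7.5 kcal/mol, against 6.5 kcal/mol from the calculation, a gap of 1.0 kcal/mol, inside that rule's margin of 2.0 kcal/mol. By the class's median, 22.6 kcal/mol less 15.7 kcal/mol, the estimate for this step is 6.9 kcal/mol: a gap of 0.4 kcal/mol to the computed 6.5 kcal/mol, inside the class's margin of 0.8 kcal/mol; here the class's rule comes nearer. For steps of this kind the more reliable ωB97M-V/def2-TZVP puts the electronic reaction energy about 8 kcal/mol lower than B3LYP-D3(BJ)/def2-SVP does, which would make it about +15 kcal/mol for this step.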